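Let us put the step on the board: `CC[C@@H:4](c1ccncc1)[C:9](=O)[CH:1]=[N+:6]=[N-:2]>>CC[C@@H:4](c1ccncc1)[CH:1]=[C:9]=O.[N:6]#[N:2]`. We read the left side atom by atom. C4 is a stereocentre: it carries an ethyl group, a hydrogen and a pyridine ring, joined through the ring carbon opposite the ring nitrogen. Next to C4 stands C9, the carbonyl carbon, with its oxygen doubly bonded. On its other side C9 is joined to C1, which carries one hydrogen and the diazo group. C1 is double-bonded to N6, N6 has the formal positive charge, and N2, at the end of the chain, has the formal negative charge.

Now the right side. C4 stands on C1 and still carries its ethyl group, its hydrogen and its pyridine ring. C9 keeps its oxygen, so C1, C9 and the oxygen form a chain of two double bonds. N6 and N2 stand apart as a molecule of dinitrogen, drawn with a triple bond.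

The step drawn here, read from left to right, is a Wolff rearrangement.

Read from the drawing, C1-N6 breaks, C4-C9 breaks and C4-C1 is a new bond. C9-C1 rises to a double bond, and N6-N2 is drawn double on the left and triple on the right. That leaves us two things to ask. Where along the path does the transition state lie? And do these bonds change together, or one after the other?

We need two conventions on the board. Throughout, barriers are counted from the minimum at the reactant end of the path; unless something else is named they are given in electronic energy, in the gas phase, at B3LYP-D3(BJ)/def2-SVP. For the bonds, bond orders are Wiberg bond orders in the IAO basis.

We keep our eyes on three pairs of atoms: C4 and C1, C4 and C9, C1 and N6. At 2% of the stretch of the path in which the bonds change the electronic energy at B3LYP-D3(BJ)/def2-SVP in the gas phase is 17.7 kcal/mol above the minimum at the reactant end of the path, with C4-C1 at 2.54 Å (bond order 0.01), C4-C9 at 1.56 Å (0.92), C1-N6 at 1.51 Å (1.12).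

Next we look for the top of the profile. Where is it? The transition state lies at 36% of the stretch of the path in which the bonds change, and judged by how far the bond changes have come, the transition state is early. How high does it stand? The calculation gives a barrier in electronic energy above the minimum at the reactant end of the path at B3LYP-D3(BJ)/def2-SVP in the gas phase that comes to 43.4 kcal/mol. Beside it we place a barrier in electronic energy above the minimum at the reactant end of the path at ωB97M-V/def2-TZVP//B3LYP-D3(BJ)/def2-SVP in the gas phase that comes to 33.8 kcal/mol.

How do the two labelled bonds at C4 stand against C1-N6 at that saddle point? At the transition state, C4-C9 is less advanced than C1-N6, and at the transition state, C4-C1 is less advanced than C1-N6.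

Beyond the saddle point we look at the same three pairs again: what holds C1 and N6 now, and how do the two labelled bonds at C4 stand? At 48% of the stretch of the path in which the bonds change the electronic energy at B3LYP-D3(BJ)/def2-SVP in the gas phase is 41.9 kcal/mol above the minimum at the reactant end of the path, with C4-C1 at 2.12 Å (bond order 0.29), C4-C9 at 1.70 Å (0.63), C1-N6 at 2.37 Å (0.10). At 48% of that stretch the path is not yet at its end: the energy there lies 64.6 kcal/mol above the minimum at the product end of the path. The step comes to a reaction energy of -22.7 kcal/mol in electronic energy between the minima at the two ends of the path at B3LYP-D3(BJ)/def2-SVP in the gas phase.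

What of the order of the bond changes? Along the path the bonds change in one stage. Along the path C1-N6 changes before C4-C9. Along the path C4-C1 lags behind C1-N6. We can put a place on each of the three bonds. C1-N6 is half changed at 17% of the stretch of the path in which the bonds change; C4-C9 is half changed at 58% of that stretch; C4-C1 is half changed at 63% of that stretch. B3LYP-D3(BJ)/def2-SVP puts this step's reaction energy too high: on the same geometries ωB97M-V/def2-TZVP gives -33.6 kcal/mol.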